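Which bonds change in `C/[C:1](=[CH:4]/[C:8](c1ccccc1Cl)=[O:9])[O:2][SiH3:5]>>C[C:1](/[CH:4]=[C:8](/c1ccccc1Cl)[O:9][SiH3:5])=[O:2]`, and what barrier does this step have?

The bond to be made is O9-Si5, and the bond to be broken is O2-Si5. The step drawn here, read from left to right, is a 1,5-shift of a silyl group between the two oxygens of a silyl enol ether of a 1,3-dicarbonyl compound. In the reactant, `C/[C:1](=[CH:4]/[C:8](=[O:9])c1ccccc1Cl)[O:2][SiH3:5]`, Si5 carries three hydrogens and is bonded to O2. O2 is bonded to C1, which also bears a methyl group and is joined by a double bond to C4. C4 carries one hydrogen and is joined by a single bond to C8. C8 is a ketone carbon: it holds O9 by a double bond and bears a phenyl ring with a chlorine on the ring carbon next to the point of attachment. As drawn, O2 and C8 stand cis across the double bond at C4. In the product, `C[C:1](=[O:2])/[CH:4]=[C:8](\[O:9][SiH3:5])c1ccccc1Cl`, Si5 is bonded to O9. In the drawing, C1-O2 rises to a double bond, C4-C1 drops to a single bond, C8-C4 rises to a double bond, and O9-C8 drops to a single bond. C1 is now the ketone carbon, and O9 and C1 stand cis across the double bond at C4.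

Every barrier is taken from the reactant at its lowest located minimum; a solvent model enters by single points alone, on the geometries optimised in the gas phase; all barriers rest on electronic energies from B3LYP-D3(BJ)/def2-SVP. In a conductor-like polarizable continuum model of acetonitrile this step's barrier is 3.5 kcal/mol; in the SMD (solvation model based on density) continuum model of acetonitrile it is 3.3 kcal/mol: a change of -0.2 kcal/mol. Taking the 171 counted steps of the class together, a median shift of -0.2 kcal/mol is found, and a span of -0.3 kcal/mol to -0.2 kcal/mol for eight of ten; this step is one of the counted; it lies at the upper edge of that span. When a further step of the class is taken up, to get the barrier in the SMD model of acetonitrile, take 0.2 kcal/mol off the one in the conductor-like model of acetonitrile, the margin being 0.1 kcal/mol, the farthest that the span runs from its median; the margin is on the shift alone, not on how true either model is. Put to this step, the rule gives 3.5 kcal/mol less 0.2 kcal/mol, or 3.3 kcal/mol: to the tenth the barrier computed in the SMD model of acetonitrile; without the 0.2 kcal/mol of the rule the gap is 0.2 kcal/mol.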